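Two bonds have to form and two have to break in `CC(=O)c1ccc[c:7](=[O:3])[nH:6]1.[OH2:1]>>CC(=O)c1ccc[c:7]([OH:3])[n:6]1.[OH2:1]`: H6-O1 and O3-H1 are the new ones, while H6-N6 and O1-H1 are lost. The step drawn here, read from left to right, is a tautomerisation by a 1,3-proton shift over one relay molecule.

The molecule on the left is a six-membered ring that holds N6 beside C7. C7 carries O3 as a carbonyl oxygen, N6 carries H6, and the other ring carbon next to N6 bears an acetyl group, which stands outside the bonds that change. The partner is one water molecule, with O1 at its centre and H1 as one of its two hydrogens. Read across the arrow, H6 leaves N6 for O1, and H1 leaves O1 for O3. O1 ends as it began, in a water molecule, with one hydrogen exchanged for another. In the drawing C7-O3 drops to a single bond, and the ring on the right has N6 bare of hydrogen and O3 as a hydroxyl oxygen. Three things stay open: the place of the transition state on the path, its height, and the order of the bond changes.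

For the numbers to come, the level is B3LYP-D3(BJ)/ma-def2-SVP (with p functions on hydrogen) in a conductor-like polarizable continuum model of water and the energies are given in electronic energy, unless something else is named; a barrier is counted from the complex of the two partners; the geometries were optimised in that medium too. Likewise, the bond orders are of Wiberg's kind, in the IAO basis.

The atoms to look at are H6, between N6 and O1, and H1, between O1 and O3. On the calculated path, 2% of the way along the stretch of the path in which the bonds change the electronic energy at B3LYP-D3(BJ)/ma-def2-SVP (with p functions on hydrogen) in a conductor-like polarizable continuum model of water lies 1.2 kcal/mol above the complex of the two partners; H6-O1 measures 1.74 Å (bond order 0.10), O3-H1 measures 1.68 Å (0.14), H6-N6 measures 1.04 Å (0.78), O1-H1 measures 0.99 Å (0.74).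

Where does the transition state lie along this stretch of the path? The transition state lies at 51% of the stretch of the path in which the bonds change. As for its character, judged by how far the bond changes have come at the transition state, 51% on average (under 40% early, over 60% late), the transition state is central; the per cent of the stretch says where it lies on the way, which is another measure.

How high does it stand? The calculation gives a barrier in electronic energy above the complex of the two partners at B3LYP-D3(BJ)/ma-def2-SVP (with p functions on hydrogen) in a conductor-like polarizable continuum model of water that comes to 14.6 kcal/mol. Beside it stands a barrier in electronic energy above the complex of the two partners at ωB97M-V/def2-TZVP//B3LYP-D3(BJ)/ma-def2-SVP (with p functions on hydrogen) in a conductor-like polarizable continuum model of water that comes to 15.4 kcal/mol.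

Each moving hydrogen has an old partner and a new one. Do the two new bonds, O3-H1 and H6-O1, change one after the other or together? Along the path O3-H1 and H6-O1 change together.

Which of the two has come further at the transition state? O3-H1 and H6-O1 are about equally far along at the transition state.

And the two bonds that are lost, O1-H1 and H6-N6? Along the path O1-H1 and H6-N6 change together. Along the path the bonds change in one stage.

The bonds to read next are H6-O1 and O3-H1 on the new side, H6-N6 and O1-H1 on the old side. On the calculated path, 97% of the way along the stretch of the path in which the bonds change the electronic energy at B3LYP-D3(BJ)/ma-def2-SVP (with p functions on hydrogen) in a conductor-like polarizable continuum model of water lies 3.6 kcal/mol above the complex of the two partners; H6-O1 measures 1.00 Å (bond order 0.72), O3-H1 measures 1.00 Å (0.70), H6-N6 measures 1.73 Å (0.15), O1-H1 measures 1.65 Å (0.15). The step as a whole comes out with a reaction energy of 2.6 kcal/mol in electronic energy between the minima at the two ends of the path at B3LYP-D3(BJ)/ma-def2-SVP (with p functions on hydrogen) in a conductor-like polarizable continuum model of water.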